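Trust only the drawing to begin with. In `Clc1ccc[n:5]c1` the ring nitrogen N5 carries no substituent, and a chlorine stands on a ring carbon two bonds away from N5. In the peracid `CC(C)[C:2](=[O:4])[O:7][OH:1]` an isopropyl group sits on C2, C2 also bears the carbonyl oxygen O4 and the oxygen O7, O7 is joined to O1, and O1 carries H1. The step as drawn is `Clc1ccc[n:5]c1.CC(C)[C:2](=[O:4])[O:7][OH:1]>>Clc1ccc[n+:5]([O-:1])c1.CC(C)[C:2]([OH:4])=[O:7]`. As drawn, from left to right, this step is an oxidation of a pyridine at nitrogen to its N-oxide by a peracid. N5-O1 and H1-O4 form; O1-H1 and O1-O7 break.

What should one make of the two substituents? The forecaster reasoned that the chlorine would lower the nucleophilicity of N5. It argued that the isopropyl group should slightly weaken the peracid as an oxidant. Both effects should nudge the barrier upward. The forecaster pictured a concerted transfer of O1 to N5, with H1 passing to O4 as O1-O7 gave way. It reasoned that the H1-O4 contact would tighten first and that O1-H1 would let go only past the saddle point. That would give one saddle point but two stages, oxygen transfer and then completion of the proton's move. The forecaster concluded that a moderately exothermic step with a moderate nucleophile should have a central transition state.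

Now for the calculation. Energies are given in electronic energy at B3LYP-D3(BJ)/def2-SVP in the gas phase and a barrier is counted from the complex of the two partners, unless something else is named. Bond orders are Wiberg bond orders in the IAO basis.

Where does the transition state lie? The transition state lies at 48% of the stretch of the path in which the bonds change. How do N5-O1 and O1-O7 stand a little further on? Once 50% of the stretch of the path in which the bonds change lies behind, the electronic energy at B3LYP-D3(BJ)/def2-SVP in the gas phase has come to 27.0 kcal/mol above the complex of the two partners; N5-O1 measures 1.78 Å (bond order 0.53), H1-O4 measures 1.56 Å (0.19), O1-H1 measures 1.02 Å (0.67), O1-O7 measures 1.92 Å (0.41). How far have all four bonds moved at the transition state itself? The blind forecast that the transition state would be central does not hold: the four forming and breaking bonds have made 31% of their change in bond order at the transition state, on average: by that measure (under 40% early, over 60% late) it is early; where it lies on the way, in per cent of the stretch, is another measure.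

How high is the climb? The calculation finds a barrier that comes to 32.9 kcal/mol above the complex of the two partners, in electronic energy at ωB97M-V/def2-TZVP//B3LYP-D3(BJ)/def2-SVP in the gas phase. Beside it stands a barrier that comes to 27.0 kcal/mol above the complex of the two partners, in electronic energy at B3LYP-D3(BJ)/def2-SVP in the gas phase. The blind forecast of 19.0 kcal/mol for the barrier in electronic energy above the complex of the two partners at B3LYP-D3(BJ)/def2-SVP in the gas phase turned out 8.0 kcal/mol too low.

Do the four bonds change together or one after the other? Along the path O1-O7 changes before O1-H1, and along the path N5-O1 changes before H1-O4. On the shape of the path, the blind forecast that the path would run in two stages does not hold: along the path the bonds change in one stage. And the two bonds at H1? The forecast that H1-O4 would change before O1-H1 along the path stays open: the calculation does not settle it.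

What remains of O1-O7 at the close of the stretch? Once 100% of the stretch of the path in which the bonds change lies behind, the electronic energy at B3LYP-D3(BJ)/def2-SVP in the gas phase has come to 4.0 kcal/mol below the complex of the two partners; N5-O1 measures 1.37 Å (bond order 1.15), H1-O4 measures 1.03 Å (0.66), O1-H1 measures 1.52 Å (0.20), O1-O7 measures 2.29 Å (0.02). At 100% of that stretch the path is not yet at its end: the energy there lies 23.3 kcal/mol above the minimum at the product end of the path. The whole step comes with a reaction energy of -27.3 kcal/mol between the minima at the two ends of the path, in electronic energy at B3LYP-D3(BJ)/def2-SVP in the gas phase.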